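Which bonds have to be made and broken in `[H]/N=[C:4](/C)[N@@H+:6](C=C)[O-:3]>>[H]/N=[C:4](/C)[O:3][NH:6]C=C`, and what correction does the barrier of this step carry? Sorted by what happens to the bonds, this step stands with steps that start from one molecule, from a public data set, recomputed at one level, in which likewise a carbon-oxygen bond forms and a carbon-nitrogen bond breaks. For the class it counts which bonds change and which of them share an atom, nothing else in the molecule; no member has more than 10 non-hydrogen atoms. The bond C4-O3 has to be made and the bond N6-C4 has to be broken, and these two bonds share the atom C4. The reactant is a single neutral molecule in which the three reacting atoms form a chain, with N6 in the middle between C4 and O3. N6 has four bonds: to C4, to O3, to one hydrogen and to a vinyl group, which is joined to N6 through one carbon of its carbon-carbon double bond. N6 bears the formal positive charge. O3 has N6 as its one neighbour and bears the formal negative charge. C4 has three neighbours: N6, a methyl group and a nitrogen joined to it by a double bond, and that nitrogen carries one hydrogen. In the product, C4-O3 is the new bond and C4 has O3 in the place of N6. O3 now has two neighbours, C4 and N6, and stands between them. N6 now has three bonds, to O3, to its hydrogen and to the vinyl group, and the product carries no formal charge on any atom. One level throughout, B3LYP-D3(BJ)/def2-SVP, geometries and harmonic frequencies included; 298.15 K, an ideal gas at 1 atm; in this class one molecule passes through the saddle point; each barrier is taken from the minimum at the reactant end of the path. Zero-point energy, thermal enthalpy and entropy all change on the way up; the first two changes, and minus the temperature times the third, make the electronic barrier a free energy of activation. The electronic barrier of this step, 16.5 kcal/mol, becomes 15.4 kcal/mol in free energy: the correction amounts to -1.1 kcal/mol. In the 137 steps counted for this class the median correction is -2.3 kcal/mol, four in five from -3.4 kcal/mol to -0.6 kcal/mol; this step's correction lies inside that range. For a further step of the class: its electronic barrier less 2.3 kcal/mol, margin 1.7 kcal/mol: enough in at least four of five counted steps. Tried on this step: 16.5 kcal/mol with 2.3 kcal/mol taken off comes to 14.2 kcal/mol; the calculation gives 15.4 kcal/mol: 1.2 kcal/mol off, inside the margin.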